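Two bonds have to be made in `C[Si](C)(C)[C:1]([CH:4]=[CH2:3])=[CH2:5].O=[N+]([O-])[CH:6]=[CH2:9]>>C[Si](C)(C)[C:1]1=[CH:4][CH2:3][C@@H:6]([N+](=O)[O-])[CH2:9][CH2:5]1`, and three double bonds have to give up their second link: C3-C6 and C5-C9 form, while C3-C4, C1-C5 and C6-C9 each drop to a single bond. As drawn, from left to right, this step is a Diels-Alder reaction.

What does the four-carbon partner bring? The molecule `[CH2:3]=[CH:4][C:1](=[CH2:5])[Si](C)(C)C` is a diene whose chain runs C5, C1, C4, C3, with a single bond at C4-C1 between its two double bonds. C3 and C5 are methylene ends. C4 carries one hydrogen. C1 carries no hydrogen and holds the trimethylsilyl group, a silicon atom with three methyl groups.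

What does the other partner bring? The molecule `[CH2:9]=[CH:6][N+](=O)[O-]` is nitroethene, a two-carbon alkene whose one double bond is C6-C9. C9 is a methylene end. C6 carries one hydrogen and the nitro group, whose nitrogen bears a formal positive charge and whose singly bonded oxygen bears a formal negative one.

Which end meets which? C3, the methylene end attached to C4, bonds to C6, the carbon with the nitro group. C5, the methylene end on the silicon-bearing C1, bonds to C9.

What is new in the product? In `C[Si](C)(C)[C:1]1=[CH:4][CH2:3][C@@H:6]([N+](=O)[O-])[CH2:9][CH2:5]1` a six-membered carbon ring has closed through the new bonds C3-C6 and C5-C9. C4-C1 rises to a double bond, the one double bond of the ring, with the trimethylsilyl group on C1. C3, C5 and C9 are now ring methylene groups, and C6, bearing the nitro group, is a stereocentre drawn in one configuration.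

What shape does the step take at its saddle point? There the reacting atoms form a ring of six atoms, and the shape is exo.

Electronic energies in the gas phase, barriers from the separated molecules; both levels on geometries from B3LYP-D3(BJ)/def2-SVP.

Between B3LYP-D3(BJ)/def2-SVP and B3LYP-D3(BJ)/def2-TZVP this step's barrier moves by +3.5 kcal/mol: from 6.9 kcal/mol to 10.4 kcal/mol. Over 3,831 steps of the class, computed alike, that change has a median of +4.1 kcal/mol; its middle eight tenths run from +3.3 kcal/mol to +5.1 kcal/mol: this step lies inside that span. What to allow for on a next step of this class computed alike: 1.0 kcal/mol around the barrier at B3LYP-D3(BJ)/def2-SVP with the class's median added, as in eight of ten or more of these steps. This step's own sum, 11.0 kcal/mol, misses its barrier at B3LYP-D3(BJ)/def2-TZVP by 0.6 kcal/mol: within the allowance.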